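In `C[O:9][C@:1](C)(N)[CH2:3][OH:6]>>C[O:9][CH2:3][C@:1](C)(N)[OH:6]`, C1-O6 and C3-O9 are the bonds that form, and C1-O9 and C3-O6 are the bonds that break. In this step, as in every member of its class, two carbon-oxygen bonds form and two carbon-oxygen bonds break; the members are steps that start from one molecule, all from two public data sets and recomputed here. For the class it counts which bonds change and which of them share an atom, nothing else in the molecule; no member has more than 9 non-hydrogen atoms. The reactant is an open-chain molecule with no formal charge on any atom. C1 is a quaternary carbon with four different substituents: a methoxy group bound through O9, a methyl group, an amino group and the neighbouring methylene carbon C3. C3 bears two hydrogen atoms and a hydroxyl group through O6. The two reacting oxygen atoms are not alike as drawn: O9 links C1 to a methyl carbon, and O6 links C3 to a hydrogen atom. C1 is bonded to two heteroatoms, oxygen and nitrogen, and C3 to one, oxygen. At the saddle point the reacting atoms form a ring of four atoms. In the product, the new C1-O6 bond gives C1 a hydroxyl group beside its amino and methyl groups and the carbon C3, and the new C3-O9 bond gives C3 a methoxy group beside its two hydrogen atoms. Geometries from B3LYP-D3(BJ)/def2-SVP; on them electronic energies in the gas phase, barriers from the minimum at the reactant end of the path. The barrier of this step: 68.5 kcal/mol at B3LYP-D3(BJ)/def2-SVP; 71.1 kcal/mol at ωB97M-V/def2-TZVP; the move, +2.6 kcal/mol. The class's own record, 127 steps computed alike: a median move of +3.4 kcal/mol, eight of ten from +0.9 kcal/mol to +5.3 kcal/mol: this step lies inside that span. The barrier at ωB97M-V/def2-TZVP of a next step computed alike is estimated by its barrier at B3LYP-D3(BJ)/def2-SVP with the class's median added, give or take 2.5 kcal/mol: it held in eight of ten or more of these steps. With nothing added this step's barriers at B3LYP-D3(BJ)/def2-SVP and at ωB97M-V/def2-TZVP lie 2.6 kcal/mol apart; once the median is added the distance is 0.8 kcal/mol (the sum: 71.9 kcal/mol): within the allowance. This step is itself among the 127 steps counted.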